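Let us start with what you can read off the drawing of `C/[CH:2]=[C:1](\N)[N:7]=[C:9]=[O:4]`. C2 is an alkene carbon that carries a methyl group and one hydrogen. Its neighbour C1 bears an amino group and is bonded to N7, the nitrogen of an isocyanate group. Behind N7 comes C9, and at the end of the chain stands O4. So you have five atoms in a row, and C2 at one end can reach for two different atoms at the other end.

Which two ring closures are open? On path 1 the new bond is C2-O4, and the product `C[CH:2]1[O:4][C-:9]=[N+:7]=[C:1]1N` is a ring of five atoms with a formal negative charge on C9 and a formal positive charge on N7. On path 2 the new bond is C2-C9, and the product `C[CH:2]1[C:9](=O)[N:7]=[C:1]1N` is a ring of four atoms that keeps its carbonyl group outside the ring. On both paths C1-C2 drops to a single bond and C1-N7 rises to a double bond; C9-O4 also drops to a single bond on path 1, and N7-C9 does so on path 2.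

What would you say from the structures alone? The forecaster reasoned that the oxygen lone pair could meet the carbon terminus within the plane of the chain, so that the orbitals would need almost no twisting. It thought that the amino group would push electron density toward that terminus, and, mistakenly, that the polarity should suit the closure onto oxygen; an electron-rich C2 is matched with the electrophilic carbon of the isocyanate, not with its oxygen. The closure of the small ring was expected to demand a sharp bending of the isocyanate and a cramped, awkward approach to its central carbon. The forecaster expected that path 1 would have the clearly lower barrier, with a wide gap to the other.

A word on conventions: what follows is electronic energy at ωB97M-V/def2-TZVP on geometries from B3LYP-D3(BJ)/def2-SVP in the gas phase wherever nothing else is named, with each barrier counted from the minimum at the reactant end of the path. On the ranking of the two barriers, the blind forecast that path 1 would have the lower barrier does not hold: the barrier in electronic energy above the minimum at the reactant end of the path at ωB97M-V/def2-TZVP//B3LYP-D3(BJ)/def2-SVP in the gas phase on path 2, 25.5 kcal/mol, is lower than that on path 1, 63.3 kcal/mol. As for the distance between them, the blind forecast of 14.0 kcal/mol for the gap by which path 1 would lie below the other, both barriers taken in electronic energy above the minimum at the reactant end of the path at ωB97M-V/def2-TZVP//B3LYP-D3(BJ)/def2-SVP in the gas phase, came out 51.8 kcal/mol too large.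

Now follow each path to its saddle point. Before we speak of how far a bond has come, note that by bond order is meant the Wiberg bond order in the IAO basis, at B3LYP-D3(BJ)/def2-SVP. The reacting atoms of path 1 form a ring of five atoms, and the optimised structure has C2-O4 measuring 1.99 Å at the transition state of path 1; C2-O4 has covered 47% of the way to its product bond order. On path 2 the reacting atoms form a ring of four atoms. There you find C2-C9 measuring 2.09 Å at the transition state of path 2, and C2-C9 has covered 42% of the way to its product bond order. Where on the path do these saddle points lie? In the calculation the transition state is central in both paths.

What about the two product ends? Here the reaction energy in electronic energy between the minima at the two ends of the path at ωB97M-V/def2-TZVP//B3LYP-D3(BJ)/def2-SVP in the gas phase on path 1, 36.7 kcal/mol, is higher than that on path 2, 1.0 kcal/mol.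

Do the barriers look different at the level of the geometries? Path 1 has a barrier of 59.9 kcal/mol in electronic energy above the minimum at the reactant end of the path at B3LYP-D3(BJ)/def2-SVP in the gas phase on path 1. Path 2 has a barrier of 28.3 kcal/mol in electronic energy above the minimum at the reactant end of the path at B3LYP-D3(BJ)/def2-SVP in the gas phase on path 2.

That brings you to the fork itself: the barrier in electronic energy above the minimum at the reactant end of the path at ωB97M-V/def2-TZVP//B3LYP-D3(BJ)/def2-SVP in the gas phase of path 2 lies 37.8 kcal/mol below that of path 1. By the computed barriers, path 2 is favoured over path 1, of the paths computed.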